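What can be read off the drawing before any calculation is consulted? The azide `Clc1ccc([N:1]=[N+:8]=[N-:6])cc1` carries a chlorophenyl ring on N1, while N8 stands in the middle of the chain and N6 at its free end. The alkyne `FC(F)(F)OC[C:5]#[CH:3]` has a trifluoromethoxymethyl group on C5 and a hydrogen on C3. Its two ends are different, and the two ends of the azide are different too. What has to be settled, then, is the orientation in which the two molecules meet.

Two alignments are possible, and both can be written down from the structures. The reaction as drawn, `Clc1ccc([N:1]=[N+:8]=[N-:6])cc1.FC(F)(F)OC[C:5]#[CH:3]>>FC(F)(F)OC[c:5]1[n:1](-c2ccc(Cl)cc2)[n:8][n:6][cH:3]1`, is the substituted carbon at substituted nitrogen path: N1-C5 forms and N6-C3 forms, giving `FC(F)(F)OC[c:5]1[cH:3][n:6][n:8][n:1]1-c1ccc(Cl)cc1`. The substituted carbon at terminal nitrogen path joins the atoms the other way round: N1-C3 forms and N6-C5 forms, giving `FC(F)(F)OCc1cn(-c2ccc(Cl)cc2)nn1`. Each of these two products is a five-membered ring with three nitrogens in a row.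

Which alignment should be the easier one, judging by the structures alone? The forecaster reasoned that N1 would be the nucleophilic end of the azide and N6 its electrophilic end. The forecaster expected the trifluoromethoxymethyl group to leave C5 the electron-rich end of the triple bond and C3 the electrophilic end. The forecaster argued that N1 should therefore pair with C3 and N6 with C5. The forecaster also expected the chlorophenyl ring and the group on C5 to approach each other in the other alignment, at some cost in the transition state. The forecaster expected that the substituted carbon at terminal nitrogen path would have the lower barrier.

Unless the sentence names something else, read every energy as electronic energy at ωB97M-V/def2-TZVP on geometries from B3LYP-D3(BJ)/def2-SVP in the gas phase and every barrier as measured from the separated molecules. The blind forecast that the substituted carbon at terminal nitrogen path would have the lower barrier does not hold: the barrier in electronic energy above the separated molecules at ωB97M-V/def2-TZVP//B3LYP-D3(BJ)/def2-SVP in the gas phase on the substituted carbon at substituted nitrogen path, 18.1 kcal/mol, and that on the substituted carbon at terminal nitrogen path, 18.0 kcal/mol, are about the same.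

How wide is the gap between them when it is stated on its own? The barrier in electronic energy above the separated molecules at ωB97M-V/def2-TZVP//B3LYP-D3(BJ)/def2-SVP in the gas phase of the substituted carbon at terminal nitrogen path and that of the substituted carbon at substituted nitrogen path lie 0.1 kcal/mol apart, which counts as about the same. Can a single path be named from a gap of that size? The substituted carbon at terminal nitrogen path and the substituted carbon at substituted nitrogen path lie too close to name a winner.

Do the two product sides differ in energy, then? The reaction energy in electronic energy between the separate, relaxed molecules of the two sides at ωB97M-V/def2-TZVP//B3LYP-D3(BJ)/def2-SVP in the gas phase on the substituted carbon at substituted nitrogen path, -73.8 kcal/mol, and that on the substituted carbon at terminal nitrogen path, -74.5 kcal/mol, are about the same.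

That leaves the transition states themselves, and the terms for inspecting them need fixing beforehand: the bond orders are of Wiberg's kind, in the IAO basis and the charges are IAO charges, at B3LYP-D3(BJ)/def2-SVP. How much of the journey has been made at the two saddle points? The transition state is early in both paths. What else do the two structures share? The two paths are about the same in the mean share of their change in bond order that the two forming bonds have made and the charge on N6, all at the transition state.

A sceptic would next ask whether the two new bonds advance evenly. For one alignment the calculation is plain: N1-C3 and N6-C5 are about equally far along at the transition state of the substituted carbon at terminal nitrogen path. Each path also has a single measure of this evenness, and the two can be set side by side: the synchronicity at the transition state of the substituted carbon at terminal nitrogen path, 0.99, is larger than that at the transition state of the substituted carbon at substituted nitrogen path, 0.88.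

Does the nitrogen bearing the ring carry the same charge on both paths? The charge on N1 at the transition state of the substituted carbon at terminal nitrogen path, -0.16 e, is more positive than that at the transition state of the substituted carbon at substituted nitrogen path, -0.19 e. And the alkyne carbon bearing the substituent? The calculation has a charge of -0.04 e on C5 at the transition state of the substituted carbon at substituted nitrogen path beside a charge of -0.06 e on C5 at the transition state of the substituted carbon at terminal nitrogen path. What about the carbon bearing the hydrogen? Here the optimised structures show a charge of -0.19 e on C3 at the transition state of the substituted carbon at substituted nitrogen path beside a charge of -0.16 e on C3 at the transition state of the substituted carbon at terminal nitrogen path.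

One check remains: what becomes of the two barriers at the level that supplied the geometries? The barrier in electronic energy above the separated molecules at B3LYP-D3(BJ)/def2-SVP in the gas phase on the substituted carbon at substituted nitrogen path, 11.5 kcal/mol, and that on the substituted carbon at terminal nitrogen path, 12.2 kcal/mol, are about the same.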